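What sits on the reacting atoms? In `c1ccc([C:3](=[CH2:8])/[CH:1]=[CH:4]\[CH3:2])nc1` the carbon C3 carries a pyridyl ring and the terminal methylene C8. C3 is bonded to C1, C1 is doubly bonded to C4, and C4 bears the methyl carbon C2 with the hydrogen H2. The cis arrangement about the inner double bond puts the methyl group on the same side as the rest of the chain.

Which bonds must change to reach `c1ccc(/[C:3]([CH3:8])=[CH:1]/[CH:4]=[CH2:2])nc1`? H2-C2 breaks and H2-C8 forms. C2-C4 rises to a double bond and C1-C3 rises to a double bond. C4-C1 drops to a single bond and C3-C8 drops to a single bond.

How high should the climb be? The forecaster pictured a hydrogen passing from one end of the diene chain to the other through a cyclic arrangement, and it reasoned that no charge or radical would build up. The forecaster thought the pyridyl ring would matter little to the saddle point. It reasoned that the barrier should be intrinsically high because a strong bond to hydrogen must be partly given up, and it expected the ring to bring some relief.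

Which side should lie below the other? The forecaster reasoned that a trisubstituted alkene plus a vinyl group should be better than the reactant's pair of alkenes. It expected a possible twist of the ring next to the new methyl group to work against this, so that the product should end mildly below the reactant.

A convention is needed now: what follows is electronic energy at ωB97M-V/def2-TZVP on geometries from B3LYP-D3(BJ)/def2-SVP in the gas phase wherever nothing else is named, with each barrier counted from the reactant at its lowest located minimum. For the saddle point the calculation finds a 37.8 kcal/mol barrier in electronic energy above the reactant at its lowest located minimum at ωB97M-V/def2-TZVP//B3LYP-D3(BJ)/def2-SVP in the gas phase. On the height: the blind forecast of 35.0 kcal/mol for the barrier in electronic energy above the reactant at its lowest located minimum at ωB97M-V/def2-TZVP//B3LYP-D3(BJ)/def2-SVP in the gas phase was 2.8 kcal/mol too low.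

The two sides are separated by a reaction energy in electronic energy between the separate, relaxed molecules of the two sides at ωB97M-V/def2-TZVP//B3LYP-D3(BJ)/def2-SVP in the gas phase that comes to -2.7 kcal/mol. The blind forecast of -3.0 kcal/mol for the reaction energy in electronic energy between the separate, relaxed molecules of the two sides at ωB97M-V/def2-TZVP//B3LYP-D3(BJ)/def2-SVP in the gas phase was 0.3 kcal/mol too low, which counts as a hit.

What does the same saddle point cost in other kinds of energy? With vibrations at their ground level included, going from electronic energy to electronic energy with zero-point energy at B3LYP-D3(BJ)/def2-SVP in the gas phase lowers the barrier, counted from the reactant at its lowest located minimum, by 2.6 kcal/mol. The thermal step comes next: going from electronic energy to enthalpy at B3LYP-D3(BJ)/def2-SVP in the gas phase lowers the barrier, counted from the reactant at its lowest located minimum, by 3.3 kcal/mol. Then comes a 35.9 kcal/mol barrier in free energy (harmonic, 1 atm) above the reactant at its lowest located minimum at ωB97M-V/def2-TZVP//B3LYP-D3(BJ)/def2-SVP in the gas phase.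

What is the treatment of low modes after Grimme? Each vibration's entropy is placed between that of a harmonic oscillator and that of a free rotor, closer to the rotor the softer the vibration, while zero-point energy and enthalpy stay harmonic. Treated this way, the step has a 35.8 kcal/mol barrier in free energy (low modes after Grimme, 1 atm) above the reactant at its lowest located minimum at ωB97M-V/def2-TZVP//B3LYP-D3(BJ)/def2-SVP in the gas phase.

What remains is the standard state, where the harmonic treatment yields a 35.9 kcal/mol barrier in free energy (harmonic, 1 M) above the reactant at its lowest located minimum at ωB97M-V/def2-TZVP//B3LYP-D3(BJ)/def2-SVP in the gas phase.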